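Start with the groups on and next to the reacting atoms, all of which can be read straight from the drawing: `C=[CH:7][C:5](N)=O.C[CH:3]=[C:4](O)O>>C=[CH:7][CH:3](C)[C:4](O)(O)[C:5](N)=O`. Its class: steps of two public data sets, computed anew, in which bonds between the same elements form, break and change their order in the same pattern.

On the left stands `C=[CH:7][C:5](N)=O`, acrylamide: a primary amide whose carbonyl carbon C5 carries the amide nitrogen and the carbonyl oxygen, and is attached to a vinyl group through that group's inner carbon C7. C7 bears one hydrogen and is double-bonded to an unlabelled terminal methylene. The partner, `C[CH:3]=[C:4](O)O`, is an alkene with two hydroxyl groups on its end carbon C4; the other alkene carbon, C3, carries a methyl group and one hydrogen. All three drawn molecules are open chains.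

Four carbons take part in the change. C5-C7, the single bond joining the amide carbon to the vinyl group, breaks. C4-C5 forms, and C3-C7 forms in the same step. The double bond C4-C3 drops to a single bond. The amide group and the vinyl group thus part company and end up on the two carbons of the former alkene, one on each. At the saddle point the reacting atoms form a ring of four atoms: C3, C4, C5 and C7. The carbonyl at C5 and the terminal double bond at C7 stay as drawn.

In the product, C4 bears its two hydroxyl groups and the amide carbon C5, and C3 bears its methyl group, its hydrogen and the vinyl group through C7.

Barriers from the separated molecules, in electronic energy, in the gas phase, on geometries optimised at B3LYP-D3(BJ)/def2-SVP. The barrier of this step: 76.5 kcal/mol at B3LYP/def2-SVP; 67.8 kcal/mol at B3LYP-D3(BJ)/def2-SVP; the move, -8.7 kcal/mol. Among the 189 steps of its class computed alike the median move is -7.1 kcal/mol; between -8.6 kcal/mol and -5.6 kcal/mol lie eight of ten: this step lies under the lower end of that span. The barrier at B3LYP/def2-SVP with the class's median added came within 1.5 kcal/mol of the barrier at B3LYP-D3(BJ)/def2-SVP in eight of ten or more of these steps: allow for as much on a next step of the class. For this step the sum did not come within the allowance: 69.4 kcal/mol, 1.6 kcal/mol from its barrier at B3LYP-D3(BJ)/def2-SVP; taken as it is, the barrier at B3LYP/def2-SVP misses that at B3LYP-D3(BJ)/def2-SVP by 8.7 kcal/mol; this step is one of the 189 steps counted.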